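At the reactant end of the path, before any bond has started to change, the two molecules of the step are still distinct, and the reaction as drawn runs `Clc1ccccc1[C:2]#[N+:6][O-:9].COC(=O)[C:1]#[C:3]C(F)(F)F>>COC(=O)[c:1]1[o:9][n:6][c:2](-c2ccccc2Cl)[c:3]1C(F)(F)F`. The step drawn here, read from left to right, is a 1,3-dipolar cycloaddition of a nitrile oxide to an alkyne.

The nitrile oxide `Clc1ccccc1[C:2]#[N+:6][O-:9]` holds the chain of atoms C2, N6 and O9. C2 is triply bonded to N6, and N6 is singly bonded to O9. The formal positive charge stands on N6 and the formal negative charge on O9. The other substituent on C2 is an ortho-chlorophenyl group: the ring carbon joined to C2 has a neighbouring ring carbon that carries the chlorine atom. The alkyne `COC(=O)[C:1]#[C:3]C(F)(F)F` has its triple bond between C1 and C3. C1 carries a methyl ester group, attached through the carbonyl carbon of that group, and C3 carries a trifluoromethyl group. Neither alkyne carbon bears a hydrogen atom, and C2 bears none either.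

Reading from these structures to the product, two bonds form, and each of them joins one molecule to the other. C2-C3 is the new bond from the carbon of the nitrile oxide to the alkyne carbon with the trifluoromethyl group. O9-C1 is the new bond from the oxygen of the nitrile oxide to the alkyne carbon with the ester group. No bond breaks outright. C2-N6 drops to a double bond, and C3-C1 drops to a double bond. N6-O9 is drawn as a single bond on both sides of the reaction. The product `COC(=O)[c:1]1[o:9][n:6][c:2](-c2ccccc2Cl)[c:3]1C(F)(F)F` carries no formal charges, and it contains a new ring of five atoms that runs C1, O9, N6, C2, C3 and back to C1.

At the saddle point the reacting atoms form a ring of five atoms. Three of these atoms are carbons, and each of the three carries a substituent: the ester group on C1, which is bonded to O9 in the product; the trifluoromethyl group on C3, which stands between C1 and C2 in the product; and the ortho-chlorophenyl group on C2, which is bonded to N6 throughout.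

A bond's progress is the share made of its change in Wiberg bond order from end to end of the path; the energies, electronic, in the gas phase, at B3LYP-D3(BJ)/def2-SVP, count from the complex of the two partners. 17.3 kcal/mol is the barrier, -70.9 kcal/mol the reaction energy. The saddle point has C2-C3 at 2.21 Å (bond order 0.26) and O9-C1 at 2.28 Å (bond order 0.20). 19%: so far, on the mean, the two forming bonds have come at the saddle point; over 118 steps of the class, computed alike, the median is 18%, and the middle eight tenths run from 16% to 20%: this step lies at the upper edge of that span. Cut in two at their median reaction energy, -76.2 kcal/mol, these steps part so: the more downhill half has its saddle points at a median of 17%, the other half at 19%: in this class the bonds have come less far at the saddle points of the more downhill steps; this step is of the less downhill half. Three classes, computed alike and ordered by their median reaction energies, each with that median and, behind it, the median of how far the bonds have come at its saddle points: this step's class, 118 steps: -76.2 kcal/mol, 18%; a six-electron ring closure of a dienylketene to a cyclohexa-2,4-dienone, 94 steps: -28.2 kcal/mol, 28%; a retro-hetero-Diels-Alder loss of carbon dioxide from a 3,6-dihydro-2-pyranone to a diene, 409 steps: -0.4 kcal/mol, 53%.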